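The bonds that have to be made and broken can be read from the labels in `O=[c:5]1[o:6][c:1](-c2ccc(-c3ccc(Cl)cc3)s2)[n:3][s:8]1>>O=[C:5]=[O:6].Clc1ccc(-c2ccc([C:1]#[N+:3][S-:8])s2)cc1`. The step drawn here, read from left to right, is a loss of carbon dioxide from a 1,3,4-oxathiazol-2-one to a nitrile sulfide. C1-O6 and S8-C5 are the two bonds that break, and the drawing shows no bond forming between atoms that were apart. Two others change order: C1-N3 rises to a triple bond and C5-O6 rises to a double bond.

A synthetic chemist looks at the starting material as a small heterocycle with an aryl tail. The reactant is one neutral molecule built around a five-membered ring that holds two carbons, one nitrogen, one oxygen and one sulfur. Walking round the ring from the carbon with the substituent gives C1, N3, S8, C5 and O6, and O6 closes back onto C1. C5 is the carbonyl carbon: it carries an exocyclic oxygen and is bonded to S8 and O6. C1 is bonded to N3 and O6 and holds the ring's one substituent, a thiophene joined through a carbon next to the thiophene sulfur. The other carbon next to that sulfur carries a para-chlorophenyl group. N3 and S8 carry no substituents, and the nitrogen-sulfur bond between them stays in place.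

Two molecules stand on the right. C5 and O6 leave with the carbonyl oxygen as carbon dioxide. In the other product, C1 bears the thiophene and a triple bond to N3, N3 carries a formal positive charge, and S8, now at the end of the chain, carries a formal negative charge.

Counted from the reactant at its lowest located minimum: electronic energies, gas phase, geometries from B3LYP-D3(BJ)/def2-SVP throughout. -0.4 kcal/mol: by so much this step's barrier moves from B3LYP-D3(BJ)/def2-SVP, 33.9 kcal/mol, to B3LYP-D3(BJ)/def2-TZVP, 33.5 kcal/mol. That move has a median of -0.6 kcal/mol in its class (97 steps computed alike) and runs from -0.8 kcal/mol to -0.3 kcal/mol in eight of ten: this step lies inside that span. A next step of this class computed alike: its barrier at B3LYP-D3(BJ)/def2-SVP plus the class's median, give or take 0.3 kcal/mol, is what to expect at B3LYP-D3(BJ)/def2-TZVP: it held in eight of ten or more of these steps. Tried on this step: 33.3 kcal/mol expected, 33.5 kcal/mol found at B3LYP-D3(BJ)/def2-TZVP: off by 0.2 kcal/mol, inside the allowance. On the same geometries the more reliable ωB97M-V/def2-TZVP gives this step a barrier of 42.2 kcal/mol.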